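`c1cccc2c1[n:6][c:7]([n:4]2[CH2:3]c1c2cccc(F)c2[nH]c(=O)c1)-[c:5]1[s:2]cn[c:8]1[CH3:1]`

The bond C5-C7 is what moves here, the link between a thiazole ring and a benzimidazole ring in this molecule: `c1cccc2c1[n:6][c:7]([n:4]2[CH2:3]c1c2cccc(F)c2[nH]c(=O)c1)-[c:5]1[s:2]cn[c:8]1[CH3:1]`. No bond forms or breaks: this is the passage of two linked aromatic rings through a common plane. We write the neighbours of that bond on the board, one ring at a time. Around C5-C7, C8 bears a methyl group, S2 is bare, N4 bears a methylene carbon and N6 is bare. The methylene on N4 leads on to a fluorinated quinolinone, a bicyclic group that we keep in view as the rings turn. The neural network potential OrbMol v2 supplied both energies and geometries.

The forecaster, holding only the drawing and the motion, began with the two five-membered rings, whose splayed outer angles left the contacts across the bond looser than in a biphenyl. Conjugation between the electron-rich sulfur ring and the benzimidazole ring pulled toward flatness, and the forecaster therefore settled on a moderate twist at the start, well short of perpendicular, with the sulfur moved away from the methylene. The methyl on C8 meeting the bare N6 seemed a mild contact, perhaps even faintly attractive. S2 pressing on the methylene hydrogens at N4, H3 among them, looked like the real obstacle, although the bicyclic group was thought to sit above or below the benzimidazole plane and to stay clear of the sulfur. The opposite flat form, with the methyl against the substituted nitrogen, was judged far worse, but this motion avoided it. Flattening was forecast to cost little, as regained conjugation offset most of the strain and the methylene and ring angles relaxed.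

Now we take the calculated path, beginning with its geometry at the top. At the transition state C8 faces N6 and S2 faces N4. At the transition state the twist about C5-C7 comes to 8°; it is about 50° at the start and about 70° at the end. The torsion angle C8-C5-C7-N4 measures -172° in the transition structure. At the transition state, where C8 meets N6, H1···N6 is down to 2.64 Å. Where S2 passes N4, the nearest approach is S2···H3 at 2.53 Å. C5-C7 is 1.46 Å at the start, 1.46 Å at the saddle point and 1.47 Å at the end. At the saddle point the angle S2-C5-C7 comes to 125°; it is 123° at the start and 122° at the end. Next we tally what the passage costs. The measure is gas-phase electronic energy, from the first minimum, where nothing else is named. The calculation yields a barrier of 2.0 kcal/mol in electronic energy. The barrier comes from a single initial conformer. Adding thermal terms gives 3.0 kcal/mol as the free energy of activation at 298 K (low modes after Grimme). We then compare the two ends of the path. End minus start is 0.3 kcal/mol in electronic energy, too little to call one the lower. In free energy at 298 K, the end minus the start is 0.2 kcal/mol. The potential imitates ωB97M-V in def2-TZVPD. Now we hold the forecast up against these numbers. For the barrier in electronic energy the guess, 2.0 kcal/mol, equals what was computed. For the twist at the start the guess stood at 36°, about 14° too narrow. One last note goes in the corner of the board. The passage with C8 facing N4 was not computed.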